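A: The forecaster could see two drawings, the list of bonds that change, and what was being asked. The reactant is `COc1cc[nH]n1` and the product is `Cn1[nH]ccc1=O`. No length, no charge and no energy from the calculation was available to it.

B: Then read the drawings for me. What does the methyl group do?

A: With labels the step is `c1c[c:9]([O:7][CH3:1])[n:2][nH]1>>c1c[c:9](=[O:7])[n:2]([CH3:1])[nH]1`. The methyl carbon C1 sits on O7 in the reactant and on N2 in the product. C1-O7 breaks and C1-N2 forms. O7 and N2 are both bonded to the ring carbon C9, so the reacting atoms C1, O7, C9 and N2 close a ring of four.

B: How did the forecaster get from a four-membered ring to a barrier?

A: The forecaster reasoned that the methyl carbon would have to be shared between two heteroatoms lying close to each other. It reasoned that the angle at the carbon should be bent, so that the methyl group could not invert as in an ordinary displacement. It expected a front-side transfer with poor overlap. The forecaster thought that the stabilisation of the pyrazole ring would have to be given up before the amide-like conjugation of the product could be gained. From that it expected a very high barrier, of the kind it associated with shifts of an alkyl group between heteroatoms.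

B: And the position of the transition state?

A: The forecaster judged that the product should be only somewhat more stable than the reactant. It concluded that the transition state should therefore be central, with the methyl carbon about equally distant from O7 and N2. Both partial bonds were expected to be strongly stretched, and the forecaster thought that the bond to oxygen would be the less stretched of the two.

B: Good. Before any number, whose calculation is this?

A: I will say that in full before anything else.

The data set of Grambow, Pattanaik and Green reports no path followed down from this saddle point; it checked that the motion of the imaginary mode fits the bonds that change. The saddle point and the energies at ωB97X-D3/def2-TZVP are the set's: electronic energies in the gas phase, each side as the set optimised it. Ours, at B3LYP-D3(BJ)/def2-SVP on the set's geometries, are the bond orders (Wiberg, IAO basis), the IAO charges and any energy named at that level.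

B: Geometry, then. Where does the methyl carbon stand at the saddle point?

A: The calculation gives lengths of 2.11 Å for C1-N2 and 2.11 Å for C1-O7 at the transition state. For reference, it gives C1-O7 at 1.42 Å in the reactant and C1-N2 at 1.44 Å in the product.

B: And in bond orders?

A: The calculation gives a C1-N2 bond order of 0.42 at the transition state and a C1-O7 bond order of 0.42. On each bond's share: C1-N2 has made 42% of its change in bond order, and C1-O7 has made 57% of its change in bond order. On the pair: on average the two forming and breaking bonds stand at 49% of their change in bond order.

B: What about the two bonds at C9?

A: There the calculation gives an O7-C9 bond order of 1.32 and a C9-N2 bond order of 1.35.

B: Do the charges say anything about the oxygen?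

A: The calculation has O7 with a charge of -0.33 e in the reactant and O7 with a charge of -0.49 e at the transition state. The methyl carbon is C1, and the calculation has C1 with a charge of -0.18 e in the reactant and C1 with a charge of -0.20 e at the transition state.

B: Is the saddle point a proper one?

A: The calculation finds a single imaginary frequency of 647i cm-1.

B: Now the energies. How high is the climb?

A: The calculation gives a barrier of 73.0 kcal/mol above the reactant. Between the two sides it gives a reaction energy of -2.1 kcal/mol. For the way back it gives a reverse barrier above the product that comes to 75.2 kcal/mol.

B: Then go through the verdicts one at a time. The barrier?

A: On the barrier: the blind forecast of 55.0 kcal/mol for the barrier came out 18.0 kcal/mol too low.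

B: The position of the saddle point?

A: On that: the blind forecast that the transition state would be central holds: the saddle point is central.

B: The new bond to nitrogen?

A: On its length: the blind forecast of 2.10 Å for C1-N2 at the transition state came out 0.01 Å too short, which counts as a hit.

B: And the bond to oxygen?

A: On its length: the forecast of 2.00 Å for C1-O7 came out 0.11 Å too short, which counts as a hit.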